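I start with what is drawn. The reactant is `N#CC/[CH:3]=[CH:8]\[O:7][CH2:6][CH:4]=[CH2:2]`. O7 sits between two carbon pieces. On one side is C8, joined by a double bond to C3. On the other side is the methylene C6, then C4, then the terminal methylene C2. C3 carries a cyanomethyl group, so the cyano group stands one carbon away from the reacting atoms. That group and O7 lie on the same side of the double bond as drawn. The allyl part bears only hydrogens.

Now the bonds. C3-C2 forms. O7-C6 breaks. C8-O7 rises to a double bond, and C6-C4 rises to a double bond. C3-C8 drops to a single bond, and C4-C2 drops to a single bond. The product is `[CH2:6]=[CH:4][CH2:2][C@H:3]([CH:8]=[O:7])CC#N`, an aldehyde with a stereocentre at C3. At the transition state the reacting atoms form a ring of six atoms, in the boat shape.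

What would one expect without a computer? The forecaster reasoned that six atoms pass their electrons round a ring with no ionic intermediate, so that the climb should be that of a pericyclic shift. It thought that the cyanomethyl group would act as a small alkyl group and would add something to the climb. The forecaster argued that the cis placement should cost something more. It reasoned that a boat should lie above a chair, so the barrier was expected to sit above the usual figure for such a shift. For the energy balance, the forecaster reasoned that the new carbonyl double bond should pay for what is given up, so the step should release energy.

I need a convention. I fix it once: barriers are counted from the reactant at its lowest located minimum; unless something else is named they are given in electronic energy, in the gas phase, at ωB97M-V/def2-TZVP//B3LYP-D3(BJ)/def2-SVP.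

For this boat saddle point I get a barrier of 36.6 kcal/mol in electronic energy above the reactant at its lowest located minimum at ωB97M-V/def2-TZVP//B3LYP-D3(BJ)/def2-SVP in the gas phase. On the height of the climb, the blind forecast of 36.0 kcal/mol for the barrier in electronic energy above the reactant at its lowest located minimum at ωB97M-V/def2-TZVP//B3LYP-D3(BJ)/def2-SVP in the gas phase lies 0.6 kcal/mol under the calculated value and counts as a hit.

The balance of the two sides is a reaction energy in electronic energy between the separate, relaxed molecules of the two sides at ωB97M-V/def2-TZVP//B3LYP-D3(BJ)/def2-SVP in the gas phase that comes to -19.7 kcal/mol. The blind forecast of -20.0 kcal/mol for the reaction energy in electronic energy between the separate, relaxed molecules of the two sides at ωB97M-V/def2-TZVP//B3LYP-D3(BJ)/def2-SVP in the gas phase lies 0.3 kcal/mol under the calculated value and counts as a hit.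

Next question: from where do I count? The path itself ends in a minimum of its own on the reactant side, and from that point the calculation finds a barrier of 33.4 kcal/mol in electronic energy above the minimum at the reactant end of the path at ωB97M-V/def2-TZVP//B3LYP-D3(BJ)/def2-SVP in the gas phase.

Then the level, on the same geometries. Side by side, with the saddle point and the minima on both sides kept as optimised at B3LYP-D3(BJ)/def2-SVP, the barrier in electronic energy above the reactant at its lowest located minimum in the gas phase comes to 30.0 kcal/mol at B3LYP-D3(BJ)/def2-SVP, 37.5 kcal/mol at M06-2X/def2-TZVP, 36.1 kcal/mol at ωB97X-D/def2-TZVP and 36.6 kcal/mol at ωB97M-V/def2-TZVP. Against the geometry's own level, in electronic energy in the gas phase, the change from B3LYP-D3(BJ)/def2-SVP to M06-2X/def2-TZVP//B3LYP-D3(BJ)/def2-SVP raises the barrier, counted from the reactant at its lowest located minimum, by 7.6 kcal/mol. Likewise, in electronic energy in the gas phase, the change from B3LYP-D3(BJ)/def2-SVP to ωB97X-D/def2-TZVP//B3LYP-D3(BJ)/def2-SVP raises the barrier, counted from the reactant at its lowest located minimum, by 6.1 kcal/mol.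

The medium is what remains. For acetonitrile, going from the gas phase to the SMD (solvation model based on density) continuum model of acetonitrile at B3LYP-D3(BJ)/def2-SVP, in electronic energy, moves the barrier, counted from the reactant at its lowest located minimum, by 0.1 kcal/mol, which counts as about the same. For toluene, going from the gas phase to the SMD (solvation model based on density) continuum model of toluene at B3LYP-D3(BJ)/def2-SVP, in electronic energy, moves the barrier, counted from the reactant at its lowest located minimum, by 0.0 kcal/mol, which counts as about the same.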